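`COC(=O)[N:5]=[N+:3]=[N-:6].CCC[C:9](C)=[CH2:7]`

Take the ring of five atoms in which the bonds change: N5, N3 and N6 from the azide, C7 and C9 from the alkene. A ring named is a claim until its atoms are checked against the drawing. The drawing comes first: `COC(=O)[N:5]=[N+:3]=[N-:6].CCC[C:9](C)=[CH2:7]>>CCC[C@:9]1(C)[N:5](C(=O)OC)[N:3]=[N:6][CH2:7]1`. The step drawn here, read from left to right, is a 1,3-dipolar cycloaddition of an azide to an alkene.

Check the atoms one at a time. In `COC(=O)[N:5]=[N+:3]=[N-:6]` the three nitrogens run in a chain, N5, N3, N6. N5 bears the methoxycarbonyl group, N3 stands in the middle, and N6 sits at the free end. In `[CH2:7]=[C:9](C)CCC` the double bond joins C7, a methylene end, to C9, and C9 bears a methyl group and a propyl chain. Now the other side: `CCC[C@@:9]1(C)[CH2:7][N:6]=[N:3][N:5]1C(=O)OC`. Walk round its ring and the five atoms are N5, N3, N6, C7, C9, with C9 joined back to N5. The methoxycarbonyl group stands on N5, the methyl group and the propyl chain stand on C9, and C7 is a methylene group between N6 and C9. Two bonds form, N5-C9 and N6-C7. C9-C7 drops to a single bond, and N5-N3 drops to a single bond.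

The drawing gives connections. Distances and energies have to come from the calculation. What follows is electronic energy at B3LYP-D3(BJ)/def2-SVP in the gas phase, with each barrier counted from the complex of the two partners, wherever nothing else is named. The bond orders are of Wiberg's kind, in the IAO basis and the charges are IAO charges.

Take the two pairs of atoms that must bond. What separates N5 from C9, and N6 from C7, near the start of the stretch in which the bonds change? 2% of the way along the stretch of the path in which the bonds change, the electronic energy at B3LYP-D3(BJ)/def2-SVP in the gas phase lies 11.8 kcal/mol above the complex of the two partners; N5-C9 measures 2.52 Å (bond order 0.05), N6-C7 measures 2.67 Å (0.06).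

Where does the transition state lie? The transition state lies at 40% of the stretch of the path in which the bonds change. How high is that point? The calculation gives an 18.1 kcal/mol barrier above the complex of the two partners, in electronic energy at B3LYP-D3(BJ)/def2-SVP in the gas phase. Beside it stands a 23.2 kcal/mol barrier above the complex of the two partners, in electronic energy at ωB97M-V/def2-TZVP//B3LYP-D3(BJ)/def2-SVP in the gas phase.

How far have the two forming bonds changed there? At the transition state the two forming bonds stand, on average, at 31% of their change in bond order; under 40% counts as early and over 60% as late, so it is early; the per cent of the stretch measures something else, the place on the way. Along the path the bonds change in one stage.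

Look once more at N5-C9 and N6-C7. What do they measure beyond the transition state? 50% of the way along the stretch of the path in which the bonds change, the electronic energy at B3LYP-D3(BJ)/def2-SVP in the gas phase lies 17.3 kcal/mol above the complex of the two partners; N5-C9 measures 2.16 Å (bond order 0.34), N6-C7 measures 2.00 Å (0.51). Finished there? At 50% of that stretch the path is not yet at its end: the energy there lies 41.0 kcal/mol above the minimum at the product end of the path. The balance of the step is a reaction energy of -23.7 kcal/mol between the minima at the two ends of the path, in electronic energy at B3LYP-D3(BJ)/def2-SVP in the gas phase.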